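Read from the drawn structures, the case is an insertion of carbon monoxide, `[C-:5]#[O+:1]`, into a carbon-nitrogen single bond of `[H]/N=[C:7](\C=C)[NH:6]O`. The carbon that is attacked, C7, carries three groups: an imine nitrogen with its hydrogen, a vinyl group, and N6. N6 in turn bears one hydrogen and a hydroxyl group. In carbon monoxide, C5 is drawn with a formal negative charge and O1 with a formal positive one. The product, `[H]/N=[C:7](\C=C)[C:5](=[O:1])[NH:6]O`, has C5 placed between C7 and N6, with O1 drawn as a carbonyl oxygen on C5.

The bookkeeping is short. C5-C7 forms, N6-C5 forms, and N6-C7 breaks, all in the same step. The imine, the vinyl group and the hydroxyl group are drawn alike on both sides of the arrow. At the saddle point, C5, N6 and C7 make up a three-membered ring of reacting atoms, and the changing bond C5-O1 lies outside it.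

How high is the barrier for a step that opens one single bond and closes two around one incoming carbon? And how does the number depend on the level at which the energy is evaluated? The structures were optimised at B3LYP-D3(BJ)/def2-SVP; every other level enters as a single-point energy on those structures. As to convention, energies are given in electronic energy at B3LYP-D3(BJ)/def2-SVP in the gas phase, unless something else is named, and a barrier is counted from the separated molecules.

For the insertion, the optimisation level itself yields a barrier of 59.7 kcal/mol in electronic energy above the separated molecules at B3LYP-D3(BJ)/def2-SVP in the gas phase. Next in line is the level of like name that lacks the dispersion term, which returns a barrier of 63.1 kcal/mol in electronic energy above the separated molecules at B3LYP/def2-SVP//B3LYP-D3(BJ)/def2-SVP in the gas phase. In terms of the difference, set against B3LYP-D3(BJ)/def2-SVP, B3LYP/def2-SVP//B3LYP-D3(BJ)/def2-SVP raises the barrier, counted from the separated molecules, by 3.3 kcal/mol, both in electronic energy in the gas phase.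

Two further levels use another basis set. One of them gives a barrier of 68.8 kcal/mol in electronic energy above the separated molecules at M06-2X/def2-TZVP//B3LYP-D3(BJ)/def2-SVP in the gas phase; set against B3LYP-D3(BJ)/def2-SVP, M06-2X/def2-TZVP//B3LYP-D3(BJ)/def2-SVP raises the barrier, counted from the separated molecules, by 9.1 kcal/mol, both in electronic energy in the gas phase. The remaining one gives a barrier of 69.3 kcal/mol in electronic energy above the separated molecules at ωB97M-V/def2-TZVP//B3LYP-D3(BJ)/def2-SVP in the gas phase. For this last entry, set against B3LYP-D3(BJ)/def2-SVP, ωB97M-V/def2-TZVP//B3LYP-D3(BJ)/def2-SVP raises the barrier, counted from the separated molecules, by 9.5 kcal/mol, both in electronic energy in the gas phase.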